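Question: how far does the barrier of this step differ from level to level when the structures stay those of one optimisation?

In `C[CH:9]=[N+:4]=[N-:7].C[C:2]#[C:1]C(F)(F)F>>C[C@@H:9]1[N:4]=[N:7][C:2](C)=[C:1]1C(F)(F)F`, two bonds have to be made, C9-C1 and N7-C2. Nothing drawn on the left comes apart: C9-N4 drops to a single bond, and C1-C2, drawn triple on the left, stands as a double bond on the right. C9 keeps its methyl group and its hydrogen, C2 carries a methyl group and C1 the trifluoromethyl group. In the product, C9, N4, N7, C2 and C1 make up a five-membered ring.

The step drawn here, read from left to right, is a 1,3-dipolar cycloaddition of a diazo compound to an alkyne.

The saddle point, where the reacting atoms form a ring of five atoms, and the minima on both sides were optimised at B3LYP-D3(BJ)/def2-SVP in the gas phase. Every other level here is a single point on those geometries. How high is the barrier to closing C9-C1 and N7-C2 at the geometry's own level? What does a single point at another level do to that barrier? And what becomes of the reaction energy?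

Energies are given in electronic energy at B3LYP-D3(BJ)/def2-SVP in the gas phase and a barrier is counted from the separated molecules, unless something else is named.

Take the two other levels in turn, beginning with B3LYP/def2-SVP. In electronic energy in the gas phase, the change from B3LYP-D3(BJ)/def2-SVP to B3LYP/def2-SVP//B3LYP-D3(BJ)/def2-SVP raises the barrier, counted from the separated molecules, by 6.7 kcal/mol. Then comes ωB97X-D/6-311+G(d,p), which has a functional and a basis set of its own. In electronic energy in the gas phase, the change from B3LYP-D3(BJ)/def2-SVP to ωB97X-D/6-311+G(d,p)//B3LYP-D3(BJ)/def2-SVP raises the barrier, counted from the separated molecules, by 3.9 kcal/mol.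

With both shifts stated, the barriers themselves are next, the geometry's own level at their head. Keeping the structures of the saddle point and of the minima on both sides as B3LYP-D3(BJ)/def2-SVP gave them, the barrier in electronic energy above the separated molecules in the gas phase is 6.1 kcal/mol at B3LYP-D3(BJ)/def2-SVP, 12.8 kcal/mol at B3LYP/def2-SVP and 10.0 kcal/mol at ωB97X-D/6-311+G(d,p).

Now the whole step, from the two separate reactants to the five-membered ring of the product, with the levels in the same order. The geometry's own level assigns the step a reaction energy that comes to -59.6 kcal/mol between the separate, relaxed molecules of the two sides, in electronic energy at B3LYP-D3(BJ)/def2-SVP in the gas phase. The single point with the same basis set assigns it a reaction energy that comes to -52.5 kcal/mol between the separate, relaxed molecules of the two sides, in electronic energy at B3LYP/def2-SVP//B3LYP-D3(BJ)/def2-SVP in the gas phase. The remaining single point assigns it a reaction energy that comes to -62.7 kcal/mol between the separate, relaxed molecules of the two sides, in electronic energy at ωB97X-D/6-311+G(d,p)//B3LYP-D3(BJ)/def2-SVP in the gas phase.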